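Student: Which bonds change when this ammonium ylide comes apart, and what stands on each side?

Tutor: Look first at the groups around the reacting atoms, as drawn: `C[N+:6](C)([CH2:2][CH3:5])[CH-:4][c:8]1cccc(C#N)c1>>[CH2:5]=[CH2:2].C[N:6](C)[CH2:4][c:8]1cccc(C#N)c1`. The step drawn here, read from left to right, is an alpha',beta elimination of a free ammonium ylide over five centres, the ylide carbon taking the beta hydrogen, giving an alkene and a tertiary amine. The left side is one molecule, `[CH3:5][CH2:2][N+:6](C)(C)[CH-:4][c:8]1cccc(C#N)c1`. Its nitrogen, N6, carries a formal positive charge and bears an ethyl group, with C2 as the methylene end attached to N6 and C5 as the methyl end. H5 is one of the three hydrogens on C5. C4, the ylide carbon, carries a formal negative charge and one drawn hydrogen. It stands on C8 of a benzene ring that has a cyano group meta to C8. The right side is two molecules. One is ethene, `[CH2:5]=[CH2:2]`, made of C2 and C5, each with two hydrogens. The other is the tertiary amine, `C[N:6](C)[CH2:4][c:8]1cccc(C#N)c1`, in which N6 and C4 carry no formal charge and C4 is a methylene carbon that has taken up H5. One bond is new and two are gone. H5-C4 forms. H5-C5 breaks, and C2-N6 breaks, which parts the two carbons of the ethyl group from the nitrogen. C5-C2 rises to a double bond.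

Throughout this class one molecule becomes two; the geometries, the harmonic frequencies and the energies all come from one level, B3LYP-D3(BJ)/def2-SVP in the gas phase; for both reaction energies the reactant side's energy is taken off the product side's: a difference between the separate, relaxed molecules of the two sides; each species counts as an ideal gas at 1 atm, 298.15 K. The correction of this step is -14.8 kcal/mol: its reaction energy is -23.1 kcal/mol in electronic energy and -37.9 kcal/mol in free energy. The entropy term alone comes to -12.1 kcal/mol: two molecules move and turn freely where one did, and what was vibration is now free motion; the rest of the correction, -2.7 kcal/mol, is zero-point energy and thermal enthalpy. Leaving the class aside and counting all 8,144 computed steps in which one molecule becomes two, none larger than 24 non-hydrogen atoms, the middle one of the corrections is -15.1 kcal/mol; four in five stay between -17.1 kcal/mol and -13.3 kcal/mol; without a class to go by, the estimate is the electronic reaction energy less 15.1 kcal/mol, give or take 2.0 kcal/mol. The margin is too narrow for some kinds of splitting, though, which take off about 18 kcal/mol. Within the class, over 34 counted steps, the correction has its median at -14.8 kcal/mol; -15.4 kcal/mol to -14.6 kcal/mol holds four of five; the step told here stands inside that range. Knowing the class sharpens the estimate: take 14.8 kcal/mol off the electronic reaction energy of a further step to reach the one in free energy, margin 0.6 kcal/mol, as far as that range reaches from the median; it is the correction's spread that the margin measures: how accurate the reaction energy is at this level is another matter. For this step the count of molecules alone leads to -38.2 kcal/mol, the calculation to -37.9 kcal/mol: a gap of 0.3 kcal/mol, inside the count's margin of 2.0 kcal/mol. The class's rule on this step: -23.1 kcal/mol less 14.8 kcal/mol gives -37.9 kcal/mol, which is the computed value to the tenth; here the class's rule comes nearer.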